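Start with what you can read off the drawing, the groups at the reacting atoms: `[H]/N=[C:6]1/NC[N:3]1/[CH:7]=[N:9]/C>>[H]/N=[C:6]1/NC[N:3]=[CH:7][N:9]1C`. The class of this step gathers steps that start from one molecule, drawn from a public data set and recomputed at one level, in each of which, as here, a carbon-nitrogen bond forms, a carbon-nitrogen bond breaks, a carbon-nitrogen single bond becomes a double bond and a carbon-nitrogen double bond becomes a single bond. In the steps of one class the same bonds change and the same ones share an atom; the members have at most 9 non-hydrogen atoms.

What do you have in front of you? The reactant is built on a four-membered ring of C6, N3, a methylene carbon and a ring nitrogen that carries a hydrogen. C6 bears an exocyclic imino group, a double bond to a nitrogen with its hydrogen. N3 is bonded to C6 and to the methylene carbon, and it carries an open chain: C7, which has one hydrogen, joined by a double bond to N9, and N9 ends in a methyl group.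

Which bonds change? N9-C6 forms, tying the chain's nitrogen to the ring carbon. C6-N3 breaks, and the four-membered ring opens at that bond. C7-N3 rises to a double bond, and N9-C7 drops to a single bond. At the saddle point the reacting atoms N9, C6, N3 and C7 form a ring of four atoms.

And what is new in the product? A six-membered ring, in which N3 now bears a double bond to C7, while N9 holds three single bonds: to C6, to C7 and to its methyl group.

In this class one molecule passes through the saddle point; its barriers here are measured from the minimum at the reactant end of the path, at B3LYP-D3(BJ)/def2-SVP, gas phase, on that level's own geometries and harmonic frequencies. Zero-point energy is what a molecule's vibrations keep at absolute zero; a barrier takes in its change from starting point to saddle point. For this step the calculation gives 53.0 kcal/mol in electronic energy and 50.9 kcal/mol with zero-point energy: its correction is -2.1 kcal/mol. Four in five of 76 counted steps of the class show a correction from -3.1 kcal/mol to -1.5 kcal/mol, median -2.2 kcal/mol; this step's correction lies inside that range. An estimate for a further step of the class: its electronic barrier with 2.2 kcal/mol taken off, give or take 0.9 kcal/mol; at least four counted steps in five bear that out. Applied here the rule yields 50.8 kcal/mol, the calculation 50.9 kcal/mol; that leaves 0.1 kcal/mol, which is inside the margin.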